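Start with what is on the page. `Cl[c:4]1o[cH:7][cH:6][cH:2]1` is a furan with a chlorine on C4, and C4 sits right next to the ring oxygen. The other carbon beside that oxygen, C7, carries only a hydrogen. C2 is joined to C4, and C6 is joined to C7. The partner is the aldehyde `COC(=O)OC[CH:9]=[O:8]`. Its carbon C9 is double-bonded to O8, and C9 also carries a methylene group that leads on to the carbonate.

Two ring carbons and two aldehyde atoms can pair up in two ways. On the ortho paths C4-C9 and C7-O8 form, as drawn for the exo ortho path: `Cl[c:4]1o[cH:7][cH:6][cH:2]1.COC(=O)OC[CH:9]=[O:8]>>COC(=O)OC[C@H:9]1[C@@:4]2(Cl)O[C@H:7]([CH:6]=[CH:2]2)[O:8]1`. On the meta paths C7-C9 and C4-O8 form, as drawn for the endo meta path: `Cl[c:4]1o[cH:7][cH:6][cH:2]1.COC(=O)OC[CH:9]=[O:8]>>COC(=O)OC[C@H:9]1[C@@H:7]2O[C@@:4](Cl)([CH:2]=[CH:6]2)[O:8]1`. On the meta paths C4 ends up carrying the chlorine and two oxygens. Both connections come in an endo and an exo version, giving four paths from one pair of molecules. In all four, C9-O8 drops to a single bond, C2-C6 rises to a double bond, and C2-C4 and C6-C7 drop to single bonds. At the transition state the reacting atoms form a ring of six atoms.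

From the structures, the forecaster reasoned that C9 was the electrophilic end of the aldehyde and O8 the nucleophilic end. The forecaster reasoned that the chlorine would make C7 the electron-rich end of the furan. It thought that the meta paths would match nucleophile to electrophile. The forecaster reasoned that C4 could best tolerate a second oxygen. It argued that the ortho paths would put the chlorine-bearing C4 onto the electrophilic C9 and gain no such benefit. The forecaster judged that both ortho barriers should lie clearly above both meta barriers. The forecaster reasoned that the endo form would push the carbonate-bearing methylene group toward the furan ring, so exo should lie below endo in each pair. The forecaster expected that the barriers would rise in the order exo meta, endo meta, exo ortho, endo ortho.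

What follows is electronic energy at ωB97M-V/def2-TZVP on geometries from B3LYP-D3(BJ)/def2-SVP in the gas phase, with each barrier counted from the separated molecules, wherever nothing else is named. The blind forecast that the barriers would rise in the order the exo meta path, the endo meta path, the exo ortho path and the endo ortho path does not hold: in rising order of the barrier in electronic energy above the separated molecules at ωB97M-V/def2-TZVP//B3LYP-D3(BJ)/def2-SVP in the gas phase: the endo meta path, 20.5 kcal/mol, and the endo ortho path, 20.5 kcal/mol, and the exo meta path, 21.3 kcal/mol, about the same; the exo ortho path, 24.1 kcal/mol.

Now to the four transition states themselves. By bond order is meant the Wiberg bond order in the IAO basis, by charge the IAO charge, at B3LYP-D3(BJ)/def2-SVP. The exo ortho path shows 1.94 Å for C4-C9 and 1.98 Å for C7-O8 at the transition state of the exo ortho path. The endo ortho path has 1.91 Å for C4-C9 and 1.99 Å for C7-O8 at the transition state of the endo ortho path. The exo meta path has 1.85 Å for C7-C9 and 2.05 Å for C4-O8 at the transition state of the exo meta path, and C7-C9 is further along than C4-O8 at the transition state of the exo meta path. The endo meta path comes to 1.85 Å for C7-C9 and 2.06 Å for C4-O8 at the transition state of the endo meta path, and at the transition state of the endo meta path, C4-O8 is less advanced than C7-C9. The transition state is central in all four paths.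

For the charges, take one exo path from each connection. The exo ortho path has 0.13 e on C4 at the transition state of the exo ortho path, 0.18 e on C7 and -0.48 e on O8. The exo meta path shows 0.03 e on C7 at the transition state of the exo meta path, 0.27 e on C4 and -0.50 e on O8.

Next, the barriers in pairs. For the two endo paths, the barrier in electronic energy above the separated molecules at ωB97M-V/def2-TZVP//B3LYP-D3(BJ)/def2-SVP in the gas phase of the endo meta path and that of the endo ortho path lie 0.0 kcal/mol apart, which counts as about the same. On that pair, the endo ortho path and the endo meta path lie too close to name a winner. Within the ortho pair, the barrier in electronic energy above the separated molecules at ωB97M-V/def2-TZVP//B3LYP-D3(BJ)/def2-SVP in the gas phase of the exo ortho path lies 3.6 kcal/mol above that of the endo ortho path. Setting an ortho path beside a meta path of the other orientation, the barrier in electronic energy above the separated molecules at ωB97M-V/def2-TZVP//B3LYP-D3(BJ)/def2-SVP in the gas phase of the endo ortho path and that of the exo meta path lie 0.8 kcal/mol apart, which counts as about the same. All four together span a range of 3.6 kcal/mol between the lowest and the highest value of the barrier in electronic energy above the separated molecules at ωB97M-V/def2-TZVP//B3LYP-D3(BJ)/def2-SVP in the gas phase in the series.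

Now the products. In rising order of the reaction energy in electronic energy between the separate, relaxed molecules of the two sides at ωB97M-V/def2-TZVP//B3LYP-D3(BJ)/def2-SVP in the gas phase: the endo meta path, -3.8 kcal/mol, and the endo ortho path, -3.7 kcal/mol, and the exo meta path, -3.3 kcal/mol, about the same; the exo ortho path, -1.8 kcal/mol.

The same four paths also come with a second set of barriers. The exo ortho path has a barrier of 22.0 kcal/mol in electronic energy above the separated molecules at B3LYP-D3(BJ)/def2-SVP in the gas phase on the exo ortho path. The endo ortho path has a barrier of 17.5 kcal/mol in electronic energy above the separated molecules at B3LYP-D3(BJ)/def2-SVP in the gas phase on the endo ortho path. The endo meta path has a barrier of 18.2 kcal/mol in electronic energy above the separated molecules at B3LYP-D3(BJ)/def2-SVP in the gas phase on the endo meta path. The exo meta path has a barrier of 19.4 kcal/mol in electronic energy above the separated molecules at B3LYP-D3(BJ)/def2-SVP in the gas phase on the exo meta path.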